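Take the step as drawn, and look first at what sits around the reacting atoms: `COC[C:1]#[N+:9][CH-:5][C:4](OC)=[O:6]>>COC[c:1]1[n:9][cH:5][c:4](OC)[o:6]1`. The step drawn here, read from left to right, is a ring closure of a C-acyl nitrile ylide to an oxazole. What do you find on the left? C1, at one end of the triple bond to N9, carries a methoxymethyl group. N9 bears the formal positive charge, and C5 bears the formal negative charge and one hydrogen. The methyl ester stands on C5, with C4 as its carbonyl carbon and O6 as its carbonyl oxygen. And on the right? You have one neutral molecule, an oxazole: a five-membered ring carrying a methoxymethyl group and a methoxy group. Which bond is new? C1-O6 forms, and it closes the ring, with the ester's carbonyl oxygen now bonded to the carbon that carried the triple bond. Which bonds are gone? None breaks outright, but the drawn orders change. Write the ring with alternating single and double bonds and you can read them off: C4-O6 drops to a single bond, C5-C4 rises to a double bond, and C1-N9, triple on the left, is double on the right. The class is one in which one molecule becomes another; for both reaction energies the reactant side's energy is taken off the product side's: a difference between the reactant and the product, each at its lowest located minimum; energies, geometries and harmonic frequencies alike come from B3LYP-D3(BJ)/def2-SVP, gas phase. The electronic reaction energy of this step, -18.9 kcal/mol, becomes -16.9 kcal/mol with zero-point energy: the correction amounts to +2.0 kcal/mol. Zero-point energy is what vibrations hold even at absolute zero, and the correction is its change from the reactant side to the product side; no molecule is gained or lost here, so the correction reflects stiffer or softer vibrations, not more or fewer of them. Leaving the class aside and counting all 17,607 computed steps in which one molecule becomes another, none larger than 26 non-hydrogen atoms, the corrections have their median at 0.0 kcal/mol; -0.9 kcal/mol to +1.9 kcal/mol holds four in five; so the rule by the count of molecules reads, for a step of no known class: its electronic reaction energy unchanged, with 1.9 kcal/mol as the margin. Taken by itself, this class has 54 counted steps with a median correction of +2.2 kcal/mol, and +1.8 kcal/mol to +2.5 kcal/mol holds four in five; the step told here stands inside that range. To estimate the reaction energy with zero-point energy of a further step of this class, add 2.2 kcal/mol to its electronic reaction energy and allow a margin of 0.4 kcal/mol, that range's farthest reach from its median, which covers at least four in five of the counted steps; the two margins come from how far the corrections scatter; the error of the level itself is in neither. On this step the rule by the count of molecules adds nothing: -18.9 kcal/mol against -16.9 kcal/mol computed, 2.0 kcal/mol apart, outside the count's margin of 1.9 kcal/mol. By the class's rule the estimate is -18.9 kcal/mol plus 2.2 kcal/mol, or -16.7 kcal/mol: a gap of 0.2 kcal/mol to the computed -16.9 kcal/mol, inside that rule's margin of 0.4 kcal/mol; the nearer estimate is the class's. This step's electronic reaction energy is better taken from ωB97M-V/def2-TZVP, which on the same geometries gives -26.9 kcal/mol.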